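Let us put the two molecules on the board and look at what sits where. The azide `Clc1ccc([N:4]=[N+:3]=[N-:7])cc1` carries the chlorophenyl ring on N4, N3 stands in the middle of the chain, and N7 is the bare terminal nitrogen. The alkyne `C[C:2]#[C:6]c1cccnc1` has a methyl group on C2 and a pyridine ring on C6. Each end of the azide chain can meet either alkyne carbon, and there is our fork.

Path 2 is drawn like this: `Clc1ccc([N:4]=[N+:3]=[N-:7])cc1.C[C:2]#[C:6]c1cccnc1>>C[c:2]1[n:7][n:3][n:4](-c2ccc(Cl)cc2)[c:6]1-c1cccnc1`. Here N4-C6 forms and N7-C2 forms, and the chlorophenyl-bearing nitrogen ends up bonded to the pyridine-bearing carbon. Path 1 pairs the atoms the other way: `Clc1ccc([N:4]=[N+:3]=[N-:7])cc1.C[C:2]#[C:6]c1cccnc1>>C[c:2]1[n:4](-c2ccc(Cl)cc2)[n:3][n:7][c:6]1-c1cccnc1`. Now N4-C2 forms and N7-C6 forms, and the chlorophenyl-bearing nitrogen ends up bonded to the methyl-bearing carbon. Each product is a five-membered ring with three nitrogens in a row, and the two products are isomers carrying the same three groups. Only the places of the methyl group and the pyridine ring are swapped.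

A word on what we count with: the bond orders are of Wiberg's kind, in the IAO basis, at B3LYP-D3(BJ)/def2-SVP. We have three things to ask. How far have the new bonds come at each transition state? Which pairing has the smaller barrier? And what sets the two transition states apart?

We begin with path 2. At its saddle point, N7-C2 at the transition state of path 2, 2.07 Å, is shorter than N4-C6, 2.29 Å. How far have these two bonds come in bond order? On average the two forming bonds stand at 22% of their change in bond order at the transition state of path 2.

Path 1 now, with the same questions. The reacting atoms there form a ring of five atoms. In the optimised structure, N7-C6 at the transition state of path 1, 2.15 Å, is shorter than N4-C2, 2.27 Å. As for bond order, on average the two forming bonds stand at 21% of their change in bond order at the transition state of path 1.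

Now the heights, and the convention comes along with them: unless something else is named, barriers are counted from the separated molecules and given in electronic energy, in the gas phase, at ωB97M-V/def2-TZVP//B3LYP-D3(BJ)/def2-SVP. Both paths start from the same pair of molecules, which gives us one common zero on the board. Going from path 1 to path 2 lowers the barrier in electronic energy above the separated molecules at ωB97M-V/def2-TZVP//B3LYP-D3(BJ)/def2-SVP in the gas phase by 1.6 kcal/mol, from 21.1 kcal/mol to 19.5 kcal/mol. With these two barriers in front of us, path 2 is favoured over path 1, of the paths computed.

Let us set the two saddle points side by side, one question at a time. Where on its path does each one stand? The transition state is early in both paths. How evenly do the two forming bonds move in each? The synchronicity at the transition state of path 1, 0.90, is larger than that at the transition state of path 2, 0.82. Within path 1, how do its two new bonds compare in progress? At the transition state of path 1, N7-C6 and N4-C2 are about equally far along.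

What about the two isomeric products? The reaction energy in electronic energy between the separate, relaxed molecules of the two sides at ωB97M-V/def2-TZVP//B3LYP-D3(BJ)/def2-SVP in the gas phase on path 1, -70.6 kcal/mol, is lower than that on path 2, -69.5 kcal/mol.

The method used for the geometries gives a second pair of barriers for the same saddle points, and there the barrier in electronic energy above the separated molecules at B3LYP-D3(BJ)/def2-SVP in the gas phase on path 1, 15.5 kcal/mol, is higher than that on path 2, 13.4 kcal/mol.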